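`CC(=O)OCc1cc[c:9](-[c:5]2[n:8][o:2][c:4](=O)[o:6]2)o1`

Note to self: read the drawing before anything else. Furan carbon C9 carries a five-membered ring through its bond to C5, and an acetoxymethyl group sits on the far side of the furan. In that ring, C5 stands between N8 and O6. N8 is bonded to O2, O2 to C4, and C4 bears a carbonyl oxygen and closes back to O6.

The step as drawn: `CC(=O)OCc1cc[c:9](-[c:5]2[n:8][o:2][c:4](=O)[o:6]2)o1>>CC(=O)OCc1cc[c:9]([N:8]=[C:5]=[O:6])o1.O=[C:4]=[O:2]`.

As drawn, from left to right, this step is a loss of carbon dioxide from a dioxazolone to an isocyanate (the Lossen type).

One bond forms and three break: C9-N8 forms; C9-C5, N8-O2 and C4-O6 break. C5, N8 and O6 make up the isocyanate on the furan. C4 and O2 leave with the carbonyl oxygen of C4 as carbon dioxide.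

The forecaster pictured a single concerted fragmentation. It reasoned that an electron-rich furan carbon would migrate well since it could stabilise positive character developing at nitrogen. The forecaster expected cleavage of N8-O2 and loosening of C4-O6 to govern the barrier, with the furan migration trailing slightly. The forecaster argued that a weak nitrogen-oxygen bond would be traded for carbon dioxide and an isocyanate with a strong cumulated carbon-nitrogen double bond. The forecaster concluded that the step would be strongly downhill.

Now for the calculation. Here the level is ωB97M-V/def2-TZVP//B3LYP-D3(BJ)/def2-SVP in the gas phase, energies are told in electronic energy and a barrier is measured from the reactant at its lowest located minimum, save where something else is named.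

How high is the saddle point? The barrier in electronic energy above the reactant at its lowest located minimum in the gas phase, always with the saddle point and the minima on both sides as optimised at B3LYP-D3(BJ)/def2-SVP, comes to 40.2 kcal/mol at B3LYP-D3(BJ)/def2-SVP, 39.1 kcal/mol at B3LYP/6-31G(d), 50.8 kcal/mol at M06-2X/6-31G(d), 47.5 kcal/mol at ωB97X-D/def2-SVP and 43.6 kcal/mol at ωB97M-V/def2-TZVP. The blind forecast of 34.0 kcal/mol for the barrier in electronic energy above the reactant at its lowest located minimum at ωB97M-V/def2-TZVP//B3LYP-D3(BJ)/def2-SVP in the gas phase lies 9.6 kcal/mol under the calculated value.

Keeping the geometry's own level as the reference, going from B3LYP-D3(BJ)/def2-SVP to M06-2X/6-31G(d)//B3LYP-D3(BJ)/def2-SVP, in electronic energy in the gas phase, raises the barrier, counted from the reactant at its lowest located minimum, by 10.6 kcal/mol. From that same reference, going from B3LYP-D3(BJ)/def2-SVP to ωB97X-D/def2-SVP//B3LYP-D3(BJ)/def2-SVP, in electronic energy in the gas phase, raises the barrier, counted from the reactant at its lowest located minimum, by 7.3 kcal/mol.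

Solvent comes next, acetonitrile and then toluene. At B3LYP-D3(BJ)/def2-SVP, in electronic energy, a conductor-like polarizable continuum model of acetonitrile in place of the gas phase moves the barrier, counted from the reactant at its lowest located minimum, by 0.3 kcal/mol: the two values count as about the same. At B3LYP-D3(BJ)/def2-SVP, in electronic energy, the SMD (solvation model based on density) continuum model of acetonitrile in place of the gas phase moves the barrier, counted from the reactant at its lowest located minimum, by 0.6 kcal/mol: the two values count as about the same. Now toluene, where at B3LYP-D3(BJ)/def2-SVP, in electronic energy, a conductor-like polarizable continuum model of toluene in place of the gas phase moves the barrier, counted from the reactant at its lowest located minimum, by 0.1 kcal/mol: the two values count as about the same. At B3LYP-D3(BJ)/def2-SVP, in electronic energy, the SMD (solvation model based on density) continuum model of toluene in place of the gas phase moves the barrier, counted from the reactant at its lowest located minimum, by 0.4 kcal/mol: the two values count as about the same.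

This step ends on a -43.2 kcal/mol reaction energy at ωB97M-V/def2-TZVP//B3LYP-D3(BJ)/def2-SVP in the gas phase, in electronic energy, between the minima at the two ends of the path. The path also carries a -47.3 kcal/mol reaction energy at B3LYP-D3(BJ)/def2-SVP in the gas phase, in electronic energy, between the minima at the two ends of the path. The calculation adds a -40.3 kcal/mol reaction energy at ωB97M-V/def2-TZVP//B3LYP-D3(BJ)/def2-SVP in the gas phase, in electronic energy, between the separate, relaxed molecules of the two sides. The blind forecast of -52.0 kcal/mol for the reaction energy in electronic energy between the separate, relaxed molecules of the two sides at ωB97M-V/def2-TZVP//B3LYP-D3(BJ)/def2-SVP in the gas phase lies 11.7 kcal/mol under the calculated value.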